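`CO[C:7]1=[C:5](OC(C)C)[CH2:2][S:6](=O)(=O)[CH2:3]1>>CO[C:7]([C:5](OC(C)C)=[CH2:2])=[CH2:3].O=[S:6]=O`

`COC(OC)[C:5]1=[C:7](OC)[CH2:3][S:6](=O)(=O)[CH2:2]1>>COC(OC)[C:5]([C:7](OC)=[CH2:3])=[CH2:2].O=[S:6]=O`

One class holds both reactions shown: taken from left to right as drawn, either one is a cheletropic loss of sulfur dioxide from a 3-sulfolene to a diene.

One swap separates the two structures: the isopropoxy group on C5 of the isopropoxy member is a dimethoxymethyl group in the dimethoxymethyl member. In the isopropoxy member an oxygen joins the group to C5; in the dimethoxymethyl member a carbon carrying two methoxy groups does that job.

Now the two sides, told once for both members. Left-hand side: one molecule, a five-membered ring of S6, C2, C5, C7 and C3, with a double bond between C5 and C7, a methoxy group on C7 and two oxygens on S6. Right-hand side: two molecules, an open-chain diene and sulfur dioxide, which holds S6. Gone on the right: C2-S6 and C3-S6, so the ring is open. C2-C5 rises to a double bond, C7-C3 rises to a double bond, and C5-C7 drops to a single bond.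

Note for later: the changed group sits directly on C5, an atom whose bonds change, on both sides. On the left C5 is a ring carbon, next to C2, which is bonded to S6. On the right C5 is an inner carbon of the diene, double-bonded to C2.

Structures are not part of the comparison: reactants and products are the gas-phase ones in both media; the four reaction energies are electronic energies, computed at B3LYP-D3(BJ)/def2-SVP; two reaction energies within 1.0 kcal/mol of each other are too close to call; otherwise the more negative one is named as the lower; for both members the reaction energy is taken between the separate, relaxed molecules of the two sides, right-hand side less left-hand side.

Taken in the gas phase, the reaction energy is 2.4 kcal/mol in the isopropoxy member's case and 8.3 kcal/mol in the dimethoxymethyl member's, so that the isopropoxy member lies 5.9 kcal/mol lower.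

In a conductor-like polarizable continuum model of acetonitrile, 4.8 kcal/mol is computed as the reaction energy of the isopropoxy member, 11.3 kcal/mol as that of the dimethoxymethyl member; the difference comes to 6.5 kcal/mol, and the lower value belongs to the isopropoxy member.

The dimethoxymethyl member's reaction energy less the isopropoxy member's equals the energy of an exchange on paper, in which the dimethoxymethyl member's reaction runs forwards and the isopropoxy member's backwards.

As the medium changes, the isopropoxy member's reaction energy shifts by +2.4 kcal/mol, the dimethoxymethyl member's by +3.0 kcal/mol; the difference was +5.9 kcal/mol and becomes +6.5 kcal/mol: a change of 0.6 kcal/mol.

For 365 pairs from 285 reactions of the class, the median shift of a reaction energy is 3.2 kcal/mol in size, the median change of a difference 0.5 kcal/mol; eight in ten differences change by 0.9 kcal/mol or less; a lower member is named in the gas phase in 269 pairs; in the conductor-like model of acetonitrile that member stays lower in 258, gives way in none, and the call is too close in 11; that count includes this pair.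

If the pair is a new one of this class, the difference in the gas phase serves as the estimate in the conductor-like model of acetonitrile, to within 0.9 kcal/mol eight times out of ten; in 258 of the 269 ranked pairs the lower member stays the same; the 0.5 kcal/mol of a difference compares with 3.2 kcal/mol for a reaction energy on its own: at least double; what is measured is the change of medium, not the error of the continuum model.

Held against that rule, this pair's difference changes by 0.6 kcal/mol, within the rule's 0.9 kcal/mol; in the gas phase as in the conductor-like model of acetonitrile, the lower reaction energy belongs to the isopropoxy member.

How often such an estimate holds was counted on some computed cases of the class; for further cases it may hold less often.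

The gas-phase reaction energies are better taken from ωB97M-V/def2-TZVP, which on the same geometries gives +11.2 kcal/mol for the isopropoxy member and +16.9 kcal/mol for the dimethoxymethyl member.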